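`C[C:3]#[N+:8][CH2-:2].COC[C:6]#[CH:1]>>COC[C:6]1=[CH:1][CH2:2][N:8]=[C:3]1C`

`[CH:3]#[N+:8][CH2-:2].COC[C:6]#[CH:1]>>COC[C:6]1=[CH:1][CH2:2][N:8]=[CH:3]1`

Each of the two reactions drawn here, read from left to right, is a 1,3-dipolar cycloaddition of a nitrile ylide to an alkyne.

The one change between the two drawings is the group on C3: the methyl member carries a methyl group there, the hydrogen member a hydrogen. That group sits directly on a reacting atom: C3 is one of the atoms that gains a bond. Everything else is the same in both members. The nitrile ylide is a three-atom chain of C3, N8 and C2, with a triple bond from C3 to N8, a positive charge on N8 and a negative charge on the methylene end, C2. The alkyne is methyl propargyl ether, with its triple bond between C6 and the terminal C1 and a methoxymethyl group on C6. Two bonds form, C3-C6 and C2-C1, and none breaks. The C6-C1 triple bond becomes a double bond. The products are five-membered rings of C3, N8, C2, C1 and C6, each with a carbon-nitrogen double bond at C3.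

Two barriers that lie 1.0 kcal/mol or less apart count as too close to call; electronic energy and the level B3LYP-D3(BJ)/def2-SVP apply to every barrier here; for either member a barrier is the height above the separated molecules; each structure is the one optimised in the gas phase, with the solvent model added by a single-point calculation. In the gas phase the barrier is 3.4 kcal/mol for the methyl member and 4.7 kcal/mol for the hydrogen member, a gap of 1.3 kcal/mol with the methyl member as the lower. The barriers in a conductor-like polarizable continuum model of acetonitrile are 4.6 kcal/mol for the methyl member and 6.6 kcal/mol for the hydrogen member; the methyl member's is the lower by 2.0 kcal/mol. Set against the gas phase, the conductor-like model of acetonitrile moves the methyl member's barrier by +1.2 kcal/mol and the hydrogen member's by +1.9 kcal/mol: the gap (the hydrogen member's barrier less the methyl member's) goes from +1.3 kcal/mol to +2.0 kcal/mol and so moves by 0.7 kcal/mol. With 242 pairs of 245 reactions of this class counted, the sizes of the moves have these medians: 1.8 kcal/mol for a barrier, 0.4 kcal/mol for a gap; for eight of ten gaps the move is 0.8 kcal/mol or less; of the 167 pairs with a called gap in the gas phase the order is the same in the conductor-like model of acetonitrile for 154, the other way round for none and too close to call for 13; this pair is one of those counted. For a further pair of this class, what the gap is in the gas phase serves as the estimate in the conductor-like model of acetonitrile, and eight of ten stay within 0.8 kcal/mol of that; a barrier by itself moves by 1.8 kcal/mol in the median, at least twice as far as a gap (0.4 kcal/mol); these numbers are on the change of medium alone, not on how true the continuum model is. This pair's gap moves by 0.7 kcal/mol, within the allowance of 0.8 kcal/mol; the pair's order holds: the methyl member has the lower barrier in the gas phase and in the conductor-like model of acetonitrile.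

How often such an estimate holds was counted on some computed cases of the class; for further cases it may hold less often.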